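`CC(=O)c1cc[n:9]cc1.N#C[CH2:6][Br:1]`

I start with the drawing. N9 is a ring nitrogen, and an acetyl group sits on the ring carbon across from it. C6 is a methylene carbon. It carries a cyano group on one side and Br1 on the other. Written out, the step is `CC(=O)c1cc[n:9]cc1.N#C[CH2:6][Br:1]>>CC(=O)c1cc[n+:9]([CH2:6]C#N)cc1.[Br-:1]`. N9-C6 forms. C6-Br1 breaks. Both molecules on the left are neutral. On the right, N9 bears a positive formal charge and bromine stands alone as an anion. As drawn, from left to right, this step is a Menshutkin-type alkylation of an azine or azole at nitrogen by an alkyl halide.

Before any number, I take stock of what the structures alone suggested. The forecaster pictured N9 attacking C6 from the side opposite Br1 in one displacement. It reasoned that the acetyl group would make N9 a weaker nucleophile. The forecaster expected that to raise the barrier somewhat. It thought that the cyano group would strongly activate C6. The forecaster judged bromide a good leaving group on an open primary carbon. It pictured a well-activated alkylation of a moderately deactivated nitrogen. For the energy of the step, the forecaster reasoned that ions formed from neutral molecules would be well solvated. It expected the step to run downhill. It argued that the acetyl group and the electron-poor cyanomethyl group would blunt the stability of the cation.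

Now I need terms for the count. Here they are: energies are given in electronic energy at ωB97M-V/def2-TZVP//B3LYP-D3(BJ)/ma-def2-SVP (with p functions on hydrogen) in a conductor-like polarizable continuum model of acetonitrile and a barrier is counted from the separated molecules, unless something else is named; the geometries were optimised in that medium too.

I begin with the bare electronic energy. The calculation finds a barrier of 18.3 kcal/mol at ωB97M-V/def2-TZVP//B3LYP-D3(BJ)/ma-def2-SVP (with p functions on hydrogen) in a conductor-like polarizable continuum model of acetonitrile, in electronic energy, above the separated molecules. The blind forecast of 21.0 kcal/mol for the barrier in electronic energy above the separated molecules at ωB97M-V/def2-TZVP//B3LYP-D3(BJ)/ma-def2-SVP (with p functions on hydrogen) in a conductor-like polarizable continuum model of acetonitrile was 2.7 kcal/mol too high.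

That settles my reference point, so I go one kind of energy at a time. Zero-point energy is the first stop. The barrier, counted from the separated molecules, moves by 0.4 kcal/mol when electronic energy with zero-point energy takes the place of electronic energy at B3LYP-D3(BJ)/ma-def2-SVP (with p functions on hydrogen) in a conductor-like polarizable continuum model of acetonitrile: the two values count as about the same. Enthalpy is my second stop, and there I write down a barrier of 19.0 kcal/mol at ωB97M-V/def2-TZVP//B3LYP-D3(BJ)/ma-def2-SVP (with p functions on hydrogen) in a conductor-like polarizable continuum model of acetonitrile, in enthalpy, above the separated molecules. Free energy comes third, with a barrier of 29.2 kcal/mol at ωB97M-V/def2-TZVP//B3LYP-D3(BJ)/ma-def2-SVP (with p functions on hydrogen) in a conductor-like polarizable continuum model of acetonitrile, in free energy (harmonic, 1 atm), above the separated molecules. I note the step between the two kinds as well. The barrier, counted from the separated molecules, rises by 10.9 kcal/mol when free energy (harmonic, 1 atm) takes the place of electronic energy at B3LYP-D3(BJ)/ma-def2-SVP (with p functions on hydrogen) in a conductor-like polarizable continuum model of acetonitrile. Treating the low modes differently brings a barrier of 31.0 kcal/mol at ωB97M-V/def2-TZVP//B3LYP-D3(BJ)/ma-def2-SVP (with p functions on hydrogen) in a conductor-like polarizable continuum model of acetonitrile, in free energy (low modes after Grimme, 1 atm), above the separated molecules.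

One more choice remains. A standard state fixes the pressure or concentration at which each dissolved species is taken to stand when its free energy is quoted. On the concentration standard, I record a barrier of 27.3 kcal/mol at ωB97M-V/def2-TZVP//B3LYP-D3(BJ)/ma-def2-SVP (with p functions on hydrogen) in a conductor-like polarizable continuum model of acetonitrile, in free energy (harmonic, 1 M), above the separated molecules. With the low modes treated as before, the same standard carries a barrier of 29.1 kcal/mol at ωB97M-V/def2-TZVP//B3LYP-D3(BJ)/ma-def2-SVP (with p functions on hydrogen) in a conductor-like polarizable continuum model of acetonitrile, in free energy (low modes after Grimme, 1 M), above the separated molecules.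

Next question: where does the count begin? So far I have counted from the separated molecules. The two partners can also sit together as a complex at the reactant end of the path. Starting there, the saddle point stands at a barrier of 20.8 kcal/mol at ωB97M-V/def2-TZVP//B3LYP-D3(BJ)/ma-def2-SVP (with p functions on hydrogen) in a conductor-like polarizable continuum model of acetonitrile, in electronic energy, above the complex of the two partners. The free-energy count from that complex comes to a barrier of 22.2 kcal/mol at ωB97M-V/def2-TZVP//B3LYP-D3(BJ)/ma-def2-SVP (with p functions on hydrogen) in a conductor-like polarizable continuum model of acetonitrile, in free energy (harmonic, 1 M), above the complex of the two partners.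

I also want the distance between the two zeros. Counted from the complex of the two partners the barrier in electronic energy at B3LYP-D3(BJ)/ma-def2-SVP (with p functions on hydrogen) in a conductor-like polarizable continuum model of acetonitrile is 3.3 kcal/mol higher than counted from the separated molecules. The depth of the complex is no sharp number here: in a double-zeta basis close partners borrow each other's basis functions, and that lowers both the complex and the transition state by a few kcal/mol against the separated molecules.

That leaves the far end of the step, with the cation and bromide formed. The path has a reaction energy of -14.0 kcal/mol at ωB97M-V/def2-TZVP//B3LYP-D3(BJ)/ma-def2-SVP (with p functions on hydrogen) in a conductor-like polarizable continuum model of acetonitrile, in electronic energy, between the minima at the two ends of the path. The geometry level has a reaction energy of -18.3 kcal/mol at B3LYP-D3(BJ)/ma-def2-SVP (with p functions on hydrogen) in a conductor-like polarizable continuum model of acetonitrile, in electronic energy, between the minima at the two ends of the path. The separate molecules have a reaction energy of -9.8 kcal/mol at ωB97M-V/def2-TZVP//B3LYP-D3(BJ)/ma-def2-SVP (with p functions on hydrogen) in a conductor-like polarizable continuum model of acetonitrile, in electronic energy, between the separate, relaxed molecules of the two sides. The blind forecast of -9.0 kcal/mol for the reaction energy in electronic energy between the separate, relaxed molecules of the two sides at ωB97M-V/def2-TZVP//B3LYP-D3(BJ)/ma-def2-SVP (with p functions on hydrogen) in a conductor-like polarizable continuum model of acetonitrile was 0.8 kcal/mol too high, which counts as a hit.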